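I begin with what is drawn: `CC(C)Sc1sc(C[OH:1])c(-c2ccc(Cl)cc2)c1C#N.CC(C)[C:7](=O)[n+:2]1ccc(N2CCCC2)cc1.CC(=O)[O-:5]>>CC(C)Sc1sc(C[O:1][C:7](=O)C(C)C)c(-c2ccc(Cl)cc2)c1C#N.CC(=O)[OH:5].c1c[n:2]ccc1N1CCCC1`. The substrate has a thiophene ring with a cyano group, an isopropyl sulfide group, a chlorophenyl group and a hydroxymethyl arm. O1 sits in that arm and bears H1. In the cation, C7 is a carbonyl carbon bonded to N2, the positively charged ring nitrogen. A pyrrolidine ring is attached to the pyridine ring. The acetate bears its negative charge on O5. O1-C7 forms. H1-O5 forms. C7-N2 breaks. O1-H1 breaks.

The drawing shows an acyl transfer from an acyl pyridinium ion to an alcohol, with a carboxylate taking the proton.

I take the forecast next. The forecaster saw the drawings, the changing bonds, the method and what was asked, and no number. The forecaster reasoned that O1 would attack C7 and that the acetate would remove H1 as a general base. The forecaster reasoned that the charges would stabilise each other in the gas phase and lower the energy of the reactants. It argued that the same acetate should be placed to take the proton. The forecaster judged the carbonyl carbon very electrophilic. It expected the branched isobutyryl group to hinder C7 somewhat. The forecaster thought the electron-donating pyrrolidino group would make the cation a little less reactive. It expected good access to O1 on a primary alcohol. It reasoned that the electron-poor ring should make the hydroxyl proton slightly more acidic. From these points the forecaster inferred a height for the barrier.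

The forecaster pictured the transition state as the addition stage, with the carbon-oxygen bond largely formed. It expected O1-C7 to be shorter than a van der Waals contact and longer than the final ester bond. The forecaster reasoned that an alkoxide would be much more basic than acetate, so that the proton should shift only in concert with the attack. It argued that H1 should still shift enough to make O1 nucleophilic. The forecaster guessed H1 to be closer to O5 than to O1.

Now I turn to the calculation.

OrbMol v2 (a neural network potential) provided both energies and geometries. The potential was built to copy ωB97M-V/def2-TZVPD. The electronic energies were corrected by a small network taught on related steps at the potential's target DFT level.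

The scale is gas-phase electronic energy, from the reactant-side minimum; at the reactant end the molecules form one complex.

How high is the climb? This step has a 6.5 kcal/mol barrier. The blind forecast of 10.0 kcal/mol for the barrier proved 3.5 kcal/mol too high. Next comes an energy of reaction of -22.7 kcal/mol, between the two end minima, the products lying together as one complex. Just one starting arrangement and conformer of the partners was followed.

I go to the geometry now, one bond at a time. Bond orders are Wiberg values, by GFN2-xTB. For the bond to the ring nitrogen I read C7-N2 at 1.45 Å at the reactant end and C7-N2 at 1.50 Å at the transition state. Beside that stands a C7-N2 bond order of 0.87.

The hydroxyl bond comes next. I read O1-H1 at 1.01 Å at the path's reactant end and O1-H1 at 1.31 Å at the transition state. Beside that stands an O1-H1 bond order of 0.29.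

I commit to the new ester bond now. The optimised structure has O1-C7 measuring 2.07 Å in the transition state. The guess of 1.70 Å for O1-C7 ended up 0.37 Å too short. I note an O1-C7 bond order of 0.26. The ester has O1-C7 at 1.35 Å at the path's end.

One bond remains, the one from the acetate oxygen to the proton. The acid has H1-O5 of length 1.01 Å at the product end. I note an H1-O5 bond order of 0.54 at the saddle. The same structure gives H1-O5 of length 1.13 Å at the saddle point. The guess of 1.15 Å for H1-O5 came out 0.02 Å too long. Zero-point energy is missing from the electronic energies, while a hydrogen moves in this step. Not drawn is a hydrogen bond at the end, from the former H1 to N2. The path ends with the pyridine off the carbon, and a shallow adduct in between cannot be ruled out at the reference level.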